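At the reactant end of the path stand two separate molecules, and their atoms carry the labels used throughout: `C=C/[CH:7]=[N+:8](/C)[CH2-:4].C/[CH:6]=[CH:5]\CC#N>>C=C[C@@H:7]1[N:8](C)[CH2:4][C@@H:6](C)[C@H:5]1CC#N`.

As drawn, from left to right, this step is a 1,3-dipolar cycloaddition of an azomethine ylide to an alkene.

In the left molecule, N8 holds a formal positive charge and a methyl group, and it is double-bonded to C7, which bears a vinyl group. N8 is also joined to C4, a methylene carbon with a formal negative charge. In the right molecule, C5 and C6 share a double bond; C6 carries a methyl group and C5 a cyanomethyl group.

The product as drawn shows what has to happen. Two bonds form, C7-C5 and C4-C6, and these close a five-membered ring of C7, N8, C4, C6 and C5. C7-N8 drops to a single bond, and C5-C6 drops to a single bond. In the ring as drawn, N8 is a neutral nitrogen that keeps its methyl group, and C7, C6 and C5 each carry a stereo mark. The vinyl group stays on C7, the methyl group on C6 and the cyanomethyl group on C5. The calculation follows the endo path, with methyl as its reference group, and at its transition state the reacting atoms form a ring of five atoms.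

Two conventions come in here. Unless something else is named, barriers are counted from the complex of the two partners and given in electronic energy, in the gas phase, at B3LYP-D3(BJ)/def2-SVP. The bond orders are of Wiberg's kind, in the IAO basis.

How far apart do C7 and C5, and C4 and C6, stand near the reactant end of the stretch? The point at 3% of the stretch of the path in which the bonds change has an electronic energy at B3LYP-D3(BJ)/def2-SVP in the gas phase of 3.3 kcal/mol above the complex of the two partners, with 2.88 Å for C7-C5 (bond order 0.06), 2.72 Å for C4-C6 (0.08).

The path runs in one stage. The atoms to follow from here are C7, C5, C4 and C6.

Where does the transition state lie? The transition state is reached at 36% of the stretch of the path in which the bonds change.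

How high is the barrier at that place? The calculation gives an 8.1 kcal/mol barrier at B3LYP-D3(BJ)/def2-SVP in the gas phase, in electronic energy, above the complex of the two partners, and beside it stands a 9.5 kcal/mol barrier at ωB97M-V/def2-TZVP//B3LYP-D3(BJ)/def2-SVP in the gas phase, in electronic energy, above the complex of the two partners.

How far along in bond order are the two forming bonds at that place? At the transition state the two forming bonds stand, on average, at 29% of their change in bond order; under 40% counts as early and over 60% as late, so it is early; the per cent of the stretch measures something else, the place on the way.

What lengths and bond orders do C7-C5 and C4-C6 have at the transition state? The point at 36% of the stretch of the path in which the bonds change has an electronic energy at B3LYP-D3(BJ)/def2-SVP in the gas phase of 8.1 kcal/mol above the complex of the two partners, with 2.55 Å for C7-C5 (bond order 0.24), 2.23 Å for C4-C6 (0.36).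

From the point at 36% of that stretch the energy has 59.4 kcal/mol yet to fall to the minimum at the product end of the path. The whole step has a reaction energy of -51.3 kcal/mol at B3LYP-D3(BJ)/def2-SVP in the gas phase, in electronic energy, between the minima at the two ends of the path. For steps of this kind the more reliable ωB97M-V/def2-TZVP puts the reaction energy about 9 kcal/mol lower than B3LYP-D3(BJ)/def2-SVP does, which would make it about -60 kcal/mol for this step.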